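Question: how high is the barrier of this ring-opening step, and how far does the number differ from one level of theory to the next?

In the reactant `C[C:1]1(C)[C:4](=O)[O:5][C@H:3]1C(=O)C(F)(F)F`, C1 carries two methyl groups, and C3 carries one hydrogen and a carbonyl group that bears a trifluoromethyl group. C4 is the ring carbonyl carbon, and O5 links it to C3. The ring has four atoms: C1, C4, O5 and C3. The step as drawn is `C[C:1]1(C)[C:4](=O)[O:5][C@H:3]1C(=O)C(F)(F)F>>C[C:1](C)=[C:4]=O.O=C(C(F)(F)F)[CH:3]=[O:5]`. C1-C3 breaks and O5-C4 breaks. C1-C4 rises to a double bond, and C3-O5 rises to a double bond. One product keeps the two methyl groups on C1, next to C4 and its oxygen. The other keeps C3, O5 and the carbonyl group with the trifluoromethyl group.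

The step drawn here, read from left to right, is a [2+2] cycloreversion of a beta-lactone to a ketene and a carbonyl compound.

The saddle point, in which the carbonyl group that bears the trifluoromethyl group is s-cis to the forming C3-O5 double bond, and the minima on both sides were optimised at B3LYP-D3(BJ)/def2-SVP. Every other level used here is a single point on those geometries. Three questions are open. What barrier does the level of the geometry give? What does each single point give? How large is each shift?

Unless something else is named, an energy here is an electronic energy at B3LYP-D3(BJ)/def2-SVP in the gas phase, and a barrier is counted from the reactant at its lowest located minimum. For the passage through this saddle point, the calculation gives a 56.2 kcal/mol barrier in electronic energy above the reactant at its lowest located minimum at B3LYP-D3(BJ)/def2-SVP in the gas phase. The first single point assigns the step a 60.9 kcal/mol barrier in electronic energy above the reactant at its lowest located minimum at M06-2X/6-311+G(d,p)//B3LYP-D3(BJ)/def2-SVP in the gas phase. The second puts it at a 60.9 kcal/mol barrier in electronic energy above the reactant at its lowest located minimum at M06-2X/def2-TZVP//B3LYP-D3(BJ)/def2-SVP in the gas phase. The third yields a 66.4 kcal/mol barrier in electronic energy above the reactant at its lowest located minimum at ωB97X-D/def2-SVP//B3LYP-D3(BJ)/def2-SVP in the gas phase.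

The two ends of the step come next, with the ketene and the carbonyl compound as separate molecules. The optimisation level brings a reaction energy in electronic energy between the separate, relaxed molecules of the two sides at B3LYP-D3(BJ)/def2-SVP in the gas phase that comes to 40.4 kcal/mol. The first single point brings a reaction energy in electronic energy between the separate, relaxed molecules of the two sides at M06-2X/6-311+G(d,p)//B3LYP-D3(BJ)/def2-SVP in the gas phase that comes to 40.7 kcal/mol. The second brings a reaction energy in electronic energy between the separate, relaxed molecules of the two sides at M06-2X/def2-TZVP//B3LYP-D3(BJ)/def2-SVP in the gas phase that comes to 39.6 kcal/mol. The third brings a reaction energy in electronic energy between the separate, relaxed molecules of the two sides at ωB97X-D/def2-SVP//B3LYP-D3(BJ)/def2-SVP in the gas phase that comes to 46.1 kcal/mol.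

How large, then, is each shift of the barrier? Taking the single points in the same order, set against B3LYP-D3(BJ)/def2-SVP, M06-2X/6-311+G(d,p)//B3LYP-D3(BJ)/def2-SVP raises the barrier, counted from the reactant at its lowest located minimum, by 4.7 kcal/mol, both in electronic energy in the gas phase. For the second, set against B3LYP-D3(BJ)/def2-SVP, M06-2X/def2-TZVP//B3LYP-D3(BJ)/def2-SVP raises the barrier, counted from the reactant at its lowest located minimum, by 4.7 kcal/mol, both in electronic energy in the gas phase. For the third, set against B3LYP-D3(BJ)/def2-SVP, ωB97X-D/def2-SVP//B3LYP-D3(BJ)/def2-SVP raises the barrier, counted from the reactant at its lowest located minimum, by 10.2 kcal/mol, both in electronic energy in the gas phase.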